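In the azide `CC(C)(C)[N:7]=[N+:4]=[N-:6]`, N7 carries a tert-butyl group, N4 is the middle nitrogen with a formal positive charge, and N6 is the terminal nitrogen with a formal negative charge and no substituent. In the alkyne `FC(F)C[C:3]#[CH:9]`, C3 carries a methylene group that leads to a difluoromethyl end, and C9 is the terminal carbon with its one hydrogen. The product side holds one molecule, the triazole `CC(C)(C)[n:7]1[n:4][n:6][c:3](CC(F)F)[cH:9]1`. As drawn, from left to right, this step is a 1,3-dipolar cycloaddition of an azide to an alkyne. Two bonds are new in the product: N7-C9 and N6-C3. They close a five-membered ring of N7, N4, N6, C3 and C9. No bond is gone outright. C9-C3, a triple bond in the alkyne, stands as a double bond in the ring when that ring is drawn with alternating bonds, and in the same drawing N7-N4 drops to a single bond. The formal charges of N4 and N6 are absent from the neutral triazole. In the ring, C9 stands between N7 with its tert-butyl group and C3 with its methylene group. The two levels differ in how the energy is computed, not in the structures: the geometries are those of B3LYP-D3(BJ)/def2-SVP; each reaction energy is taken between the separate, relaxed molecules of the two sides; the energies are electronic, in the gas phase. This step's reaction energy reads -70.2 kcal/mol at B3LYP/def2-SVP and -76.4 kcal/mol at B3LYP-D3(BJ)/def2-SVP: the reaction energy shifts by -6.2 kcal/mol. For this class (427 counted steps), the shift has its median at -6.7 kcal/mol; -8.2 kcal/mol to -5.3 kcal/mol holds eight of ten; among those counted, this step lies inside that span. As to a further step of the class, the class's rule gives that step's reaction energy at B3LYP-D3(BJ)/def2-SVP as the one at B3LYP/def2-SVP less 6.7 kcal/mol, usually to within 1.5 kcal/mol, as far as that span reaches from the median; that margin is on the change of level alone. On this step: -70.2 kcal/mol less 6.7 kcal/mol gives -76.9 kcal/mol, against -76.4 kcal/mol at B3LYP-D3(BJ)/def2-SVP, 0.5 kcal/mol away, inside the margin.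

How often such an estimate holds was counted on some computed cases of the class; for further cases it may hold less often.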